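`N#Cc1ccc(N2C[C:9](=[O+:5][O-:8])C2)cc1`

Reacting atoms, for later me: C9, O5 and O8 in `N#Cc1ccc(N2C[C:9](=[O+:5][O-:8])C2)cc1>>N#Cc1ccc(N2C[C:9]3(C2)[O:5][O:8]3)cc1`. In the reactant O5 carries the formal plus charge and O8, the terminal oxygen, the formal minus, and C9 bears no hydrogen. C9 is a ring carbon of an azetidine, across the ring from the nitrogen. The step drawn here, read from left to right, is a closure of a carbonyl oxide to a dioxirane.

The left-hand molecule is that carbonyl oxide: an azetidine with its nitrogen bonded to a benzene ring, and a cyano group on the benzene ring para to that nitrogen. The azetidine ring has four atoms, three carbons and one nitrogen. The right-hand molecule is the dioxirane, an isomer of the left-hand one, with no formal charge on any atom as drawn. One new bond stands on the product side: C9-O8 forms, between the ring carbon and the terminal oxygen. C9-O5 drops to a single bond. No bond is gone outright. The dioxirane ring has three atoms. C9, O5 and O8 are its members, and C9 is a spiro centre shared with the azetidine. O5 and O8 each carry two single bonds on the product side, one to C9 and one to each other.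

A single level serves throughout, B3LYP-D3(BJ)/def2-SVP in the gas phase, for geometries and harmonic frequencies too; for both reaction energies the reactant side's energy is taken off the product side's: a difference between the reactant and the product, each at its lowest located minimum; in this class one molecule becomes another; the free energies refer to 298.15 K and to ideal gases at 1 atm each; by the entropy term is meant minus the temperature times the step's change of entropy: plus where entropy falls, minus where it rises. The electronic reaction energy of this step, -25.5 kcal/mol, becomes -24.7 kcal/mol in free energy: the correction amounts to +0.8 kcal/mol. As many molecules come out as went in, so free motion is neither won nor lost to speak of: the entropy term alone comes to +0.5 kcal/mol; the remaining +0.3 kcal/mol of the correction comes from zero-point energy and thermal enthalpy. Class aside, over 17,607 computed steps in which one molecule becomes another, none larger than 26 non-hydrogen atoms, the median correction is +0.1 kcal/mol, four in five from -1.6 kcal/mol to +3.1 kcal/mol; without a class to go by, the rule by the count of molecules gives the estimate: the electronic reaction energy itself, with a margin of 3.0 kcal/mol. Counting this class alone, 32 steps give a median correction of +1.1 kcal/mol, four in five between +0.3 kcal/mol and +1.6 kcal/mol; the step told here stands inside that range. The reaction energy in free energy of a further step of this class is estimated as its electronic reaction energy plus 1.1 kcal/mol, the margin being 0.8 kcal/mol, which is that range's greatest distance from the median and holds at least four in five of the counted corrections; the two margins come from how far the corrections scatter; the error of the level itself is in neither; a class whose margin is over half of its median (0.8 kcal/mol on 1.1 kcal/mol) settles the correction's sign in four cases of five and leaves its size between +0.3 kcal/mol and +1.6 kcal/mol: the sign carries over, the amount does not. This step by the count of molecules: -25.5 kcal/mol unchanged, against -24.7 kcal/mol from the calculation, a gap of 0.8 kcal/mol, inside the count's margin of 3.0 kcal/mol. By the class's rule the estimate is -25.5 kcal/mol plus 1.1 kcal/mol, or -24.4 kcal/mol: a gap of 0.3 kcal/mol to the computed -24.7 kcal/mol, inside that rule's margin of 0.8 kcal/mol; on this step the class's rule is the closer of the two.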